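A: The forecaster could see the structures, the bonds that change, the level and the medium, but it could see no number of the calculation.

B: Then start where it started. What is drawn?

A: The step as drawn is `C[C:6]([CH3:1])=[C:5](C)/[CH:9]=[N:3]/C1CC1>>C[C:6](=[CH2:1])/[C:5](C)=[CH:9]\[NH:3]C1CC1`. C1 is a methyl carbon on C6, and C6 is double-bonded to C5, which bears a second methyl group and C9. C9 carries one hydrogen and is double-bonded to N3, and N3 bears the cyclopropyl ring.

B: And what changes between the two sides?

A: H1-C1 breaks and H1-N3 forms. C1-C6 rises to a double bond, C6-C5 drops to a single bond, C5-C9 rises to a double bond and C9-N3 drops to a single bond. As drawn, from left to right, this step is a [1,5] sigmatropic shift of hydrogen from a methyl group, cis to the imine carbon and facing the lone pair of nitrogen, to the nitrogen of a 1-azadiene, giving a dienamine.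

B: What did the forecaster make of the barrier?

A: The forecaster reasoned that H1-C1 had to be largely broken while only a bent three-centre contact held H1. It thought nitrogen would ease the transfer somewhat, since its electronegativity should stabilise the partly transferred hydrogen.

B: And the geometry of the saddle point?

A: It expected H1 to stand roughly midway, with H1-N3 a little shorter than H1-C1, since a relaxed bond from nitrogen to hydrogen should be shorter than one from carbon to hydrogen. It reasoned that imine conjugation would be traded for dienamine conjugation. It expected a step close to thermoneutral and so a central transition state.

B: Now the calculation. What are its terms?

A: The level is ωB97X-D/def2-SVP//B3LYP-D3(BJ)/def2-SVP in the gas phase, the energies are given in electronic energy and a barrier is counted from the minimum at the reactant end of the path, unless something else is named. Bond orders are Wiberg bond orders in the IAO basis and charges are IAO charges, at B3LYP-D3(BJ)/def2-SVP. The optimised saddle point has a single imaginary frequency of 1760i cm-1.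

B: Take the breaking bond.

A: The path opens with an H1-C1 distance of 1.10 Å at the reactant end of the path. At the saddle point the same bond stands at an H1-C1 distance of 1.40 Å at the transition state, and the forecast of 1.42 Å for H1-C1 proved 0.02 Å too long, which counts as a hit.

B: The forming bond?

A: The path closes with an H1-N3 distance of 1.02 Å at the product end of the path. Back at the saddle point, the computed structure shows an H1-N3 distance of 1.31 Å at the transition state; the forecast of 1.33 Å for H1-N3 proved 0.02 Å too long, which counts as a hit.

B: What about the bonds along the chain?

A: Along the chain the saddle point has a bond order of 1.34 for C1-C6 and a bond order of 1.35 for C5-C9. Beside them stand a bond order of 1.40 for C6-C5 and a bond order of 1.49 for C9-N3.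

B: How far has the transfer itself come?

A: The two bonds to H1 have a bond order of 0.44 for H1-C1 and a bond order of 0.45 for H1-N3. H1-C1 has made 54% of its change in bond order, and H1-N3 has made 51% of its change in bond order. H1-N3 makes up 52% of the stretching of the two forming and breaking bonds in the imaginary mode, and H1-C1 makes up 48% of the stretching of the two forming and breaking bonds in the imaginary mode. H1-C1 and H1-N3 are about equally far along at the transition state. Along the path the bonds change in one stage. The two forming and breaking bonds have made 52% of their change in bond order on average at the transition state, and the blind forecast that the transition state would be central holds: the saddle point is central.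

B: That leaves the energies. How do the two ends of the path stand?

A: The step comes with a reaction energy of 2.1 kcal/mol in electronic energy between the minima at the two ends of the path at ωB97X-D/def2-SVP//B3LYP-D3(BJ)/def2-SVP in the gas phase.

B: And does a continuum medium move the barrier?

A: Going from the gas phase to the SMD (solvation model based on density) continuum model of toluene at B3LYP-D3(BJ)/def2-SVP, in electronic energy, moves the barrier, counted from the reactant at its lowest located minimum, by 0.3 kcal/mol: the two values count as about the same. Going from the gas phase to the SMD (solvation model based on density) continuum model of acetonitrile at B3LYP-D3(BJ)/def2-SVP, in electronic energy, moves the barrier, counted from the reactant at its lowest located minimum, by 0.8 kcal/mol: the two values count as about the same.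

B: So how high is the saddle point in the gas phase?

A: With the saddle point and the minima on both sides kept as optimised at B3LYP-D3(BJ)/def2-SVP, the barrier in electronic energy above the minimum at the reactant end of the path in the gas phase comes to 25.6 kcal/mol at B3LYP-D3(BJ)/def2-SVP, 30.8 kcal/mol at M06-2X/6-31G(d), 28.7 kcal/mol at M06-2X/def2-TZVP, 23.6 kcal/mol at PBE0-D3(BJ)/def2-SVP and 26.9 kcal/mol at ωB97X-D/def2-SVP. The blind forecast of 33.0 kcal/mol for the barrier in electronic energy above the minimum at the reactant end of the path at ωB97X-D/def2-SVP//B3LYP-D3(BJ)/def2-SVP in the gas phase proved 6.1 kcal/mol too high.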